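Let us put the step on the board and read it slowly: `FC(F)[C:2]#[CH:1].C[B:8](C)[Cl:6]>>C[B:8](C)/[CH:1]=[C:2](/C(F)F)[Cl:6]`. On the left, C2 of the triple bond carries a difluoromethyl group, and C1 carries one hydrogen. B8 carries two methyl groups and Cl6. Partner A is `[CH:1]#[C:2]C(F)F`, which bears C1 and C2, and partner B is `C[B:8](C)[Cl:6]`, which bears Cl6 and B8. Reading across the arrow, C1-B8 forms, C2-Cl6 forms and B8-Cl6 breaks, and the triple bond between C1 and C2 is drawn as a double bond on the right. Cl6 has to move from B8 to C2, while B8 stays behind on C1.

The step drawn here, read from left to right, is a haloboration of an alkyne, boron and the halogen adding to one side over four centres.

So we have some questions for the board. Is there an intermediate between the two ends of this path, or only one saddle point? Where do the three bonds stand at that saddle point? Which partner gives up electrons? What does it cost to bend each partner, how high is the barrier, and where does the step end?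

Take the shape of the path. The path has a single stage. Now we look at the saddle point itself, whose geometry has C1-B8 at 1.75 Å and C2-Cl6 at 2.45 Å and B8-Cl6 at 2.00 Å at the transition state. For scale, the path begins with a B8-Cl6 distance of 1.80 Å at the reactant end of the path. At its other end stand a C1-B8 distance of 1.57 Å at the product end of the path and a C2-Cl6 distance of 1.75 Å.

Distances alone leave us wanting a common measure for all three bonds. Charges are IAO charges and bond orders are Wiberg bond orders in the IAO basis, at B3LYP-D3(BJ)/def2-SVP. Which of the two new bonds has come further? C1-B8 stands at 57% of its change in bond order at the transition state, and C2-Cl6 stands at 21% of its change in bond order. Along the path C2-Cl6 lags behind C1-B8. The bond being broken is the next one to place: B8-Cl6 stands at 38% of its change in bond order at the transition state. Where does that leave the whole structure between the two ends? On average the three forming and breaking bonds stand at 38% of their change in bond order, and the saddle point is early.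

Which way does charge travel between the partners? Partner A has given up 0.23 e of charge at the transition state, and partner B has taken up 0.23 e of charge at the transition state. C2, the carbon that receives Cl6, carries a charge of -0.06 e on C2 at the reactant end of the path and then a charge of 0.13 e on C2 at the transition state.

We turn to energies now. Unless the sentence names something else, read every energy as electronic energy at ωB97M-V/def2-TZVP on geometries from B3LYP-D3(BJ)/def2-SVP in the gas phase and every barrier as measured from the complex of the two partners. How high is the climb? The calculation gives a barrier of 23.4 kcal/mol in electronic energy above the complex of the two partners at ωB97M-V/def2-TZVP//B3LYP-D3(BJ)/def2-SVP in the gas phase.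

What does it cost to bend each partner into shape? The electronic distortion energy of partner A at B3LYP-D3(BJ)/def2-SVP in the gas phase, 13.2 kcal/mol, is smaller than that of partner B, 24.0 kcal/mol. Bringing in the attraction between the bent partners, the 13.2 kcal/mol of electronic energy to distort partner A, the 24.0 kcal/mol of electronic energy to distort partner B and the electronic interaction energy of -21.0 kcal/mol between them add up to the barrier of 16.2 kcal/mol in electronic energy above the separated molecules at B3LYP-D3(BJ)/def2-SVP in the gas phase.

Where does the step end? The path closes with a reaction energy that comes to -12.1 kcal/mol in electronic energy between the minima at the two ends of the path at ωB97M-V/def2-TZVP//B3LYP-D3(BJ)/def2-SVP in the gas phase.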